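Look first at what sits around the reacting atoms in `c1coc([C:9](/[CH:8]=[CH:5]/CCC[CH:3]=[CH2:7])=[CH2:2])n1>>c1coc([C:9]2=[CH:8][C@H:5]3CCC[C@H:3]3[CH2:7][CH2:2]2)n1`. You see an oxazole ring on C9, and C9 also carries the methylene end C2 and the chain carbon C8. C8 is double-bonded to C5, and C5 carries a chain of three methylene groups. That chain ends at C3, which is double-bonded to the terminal carbon C7. What has to change? C5-C3 and C2-C7 form, C8-C9 rises to a double bond, and C5-C8, C9-C2 and C3-C7 each drop to a single bond. The product as drawn has a six-membered ring fused to a five-membered ring.

As drawn, from left to right, this step is an intramolecular Diels-Alder reaction. At the saddle point the ring fusion is cis.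

What would a forecaster say from the structures alone? The forecaster reasoned that the vinyl group C3-C7 carried no activating group, so the barrier should be high. The forecaster thought the three-carbon tether long enough for the two ends to meet. Folding the chain out of its extended lowest conformer would add a further penalty. The forecaster reasoned that turning two pi bonds into two sigma bonds would release a great deal of energy. It expected the new five-membered ring and a loss of conjugation with the oxazole to give some of that back, but it was mistaken about that loss, since the oxazole is still conjugated in the product, with the C8-C9 double bond.

So how high is the climb? Before you read a number, fix the convention: unless something else is named, an energy here is an electronic energy at ωB97M-V/def2-TZVP on geometries from B3LYP-D3(BJ)/def2-SVP in the gas phase, and a barrier is counted from the reactant at its lowest located minimum. For this step the calculation arrives at a barrier of 23.3 kcal/mol in electronic energy above the reactant at its lowest located minimum at ωB97M-V/def2-TZVP//B3LYP-D3(BJ)/def2-SVP in the gas phase. The blind forecast of 26.0 kcal/mol for the barrier in electronic energy above the reactant at its lowest located minimum at ωB97M-V/def2-TZVP//B3LYP-D3(BJ)/def2-SVP in the gas phase lies 2.7 kcal/mol over the calculated value.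

What if you start from the minimum that the path itself runs down to? That count comes to a barrier of 22.7 kcal/mol in electronic energy above the minimum at the reactant end of the path at ωB97M-V/def2-TZVP//B3LYP-D3(BJ)/def2-SVP in the gas phase.

Now keep the geometries and change the method. On the geometries optimised at B3LYP-D3(BJ)/def2-SVP, the saddle point's and those of the minima on both sides, the barrier in electronic energy above the reactant at its lowest located minimum in the gas phase comes to 18.3 kcal/mol at B3LYP-D3(BJ)/def2-SVP, 20.2 kcal/mol at B3LYP-D3(BJ)/def2-TZVP, 16.1 kcal/mol at PBE0-D3(BJ)/def2-SVP, 22.1 kcal/mol at ωB97X-D/def2-SVP and 23.3 kcal/mol at ωB97M-V/def2-TZVP. Next, take the method that made the geometries as your reference, and compare each of the others with it. In electronic energy in the gas phase, the change from B3LYP-D3(BJ)/def2-SVP to B3LYP-D3(BJ)/def2-TZVP//B3LYP-D3(BJ)/def2-SVP raises the barrier, counted from the reactant at its lowest located minimum, by 2.0 kcal/mol. In electronic energy in the gas phase, the change from B3LYP-D3(BJ)/def2-SVP to PBE0-D3(BJ)/def2-SVP//B3LYP-D3(BJ)/def2-SVP lowers the barrier, counted from the reactant at its lowest located minimum, by 2.2 kcal/mol. In electronic energy in the gas phase, the change from B3LYP-D3(BJ)/def2-SVP to ωB97X-D/def2-SVP//B3LYP-D3(BJ)/def2-SVP raises the barrier, counted from the reactant at its lowest located minimum, by 3.9 kcal/mol.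

And where does the step lead? The step has a reaction energy of -41.8 kcal/mol in electronic energy between the minima at the two ends of the path at ωB97M-V/def2-TZVP//B3LYP-D3(BJ)/def2-SVP in the gas phase. The same path carries a reaction energy of -39.3 kcal/mol in electronic energy between the minima at the two ends of the path at B3LYP-D3(BJ)/def2-SVP in the gas phase. The step also comes with a reaction energy of -42.1 kcal/mol in electronic energy between the separate, relaxed molecules of the two sides at ωB97M-V/def2-TZVP//B3LYP-D3(BJ)/def2-SVP in the gas phase. The blind forecast of -34.0 kcal/mol for the reaction energy in electronic energy between the separate, relaxed molecules of the two sides at ωB97M-V/def2-TZVP//B3LYP-D3(BJ)/def2-SVP in the gas phase lies 8.1 kcal/mol over the calculated value.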